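`[CH:8]#[N+:6][O-:5].CC(=O)[C:7]1=[CH:9]C(=O)C=CC1=O`

The ring to keep in view is that of the five reacting atoms at the saddle point, C8, N6, O5, C7 and C9, in this step: `[CH:8]#[N+:6][O-:5].CC(=O)[C:7]1=[CH:9]C(=O)C=CC1=O>>CC(=O)[C@@:7]12C(=O)C=CC(=O)[C@@H:9]1[CH:8]=[N:6][O:5]2`.

The step drawn here, read from left to right, is a 1,3-dipolar cycloaddition of a nitrile oxide to an alkene.

Reading the structures: `[CH:8]#[N+:6][O-:5]` has C8 triple-bonded to N6, a positive charge on N6 and a negative one on O5. `CC(=O)[C:7]1=[CH:9]C(=O)C=CC1=O` is a six-membered ring with two ring carbonyl groups and an acetyl group on C7, and C7 is double-bonded to C9. Two bonds form, C8-C9 and O5-C7, and the new ring in `CC(=O)[C@:7]12[O:5][N:6]=[CH:8][C@H:9]1C(=O)C=CC2=O` closes through them. C9-C7 drops to a single bond. C8-N6 is drawn as a double bond in the product. The saddle point is s-cis: the oxygen of the non-reacting exocyclic carbonyl group on C7 lies on the same side of its bond to C7 as the double bond C9-C7.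

The saddle point and the minima on both sides were optimised at B3LYP-D3(BJ)/def2-SVP; every other level here is a single point on those geometries. The setting, unless another is named: electronic energy, B3LYP-D3(BJ)/def2-SVP, the gas phase, with a barrier measured from the separated molecules.

Open questions for later me: what does going to another level do to the barrier? How high is the barrier at each level? And what about the reaction energy?

Shifts first. Start with the single point at B3LYP/6-31G(d): in electronic energy in the gas phase, the change from B3LYP-D3(BJ)/def2-SVP to B3LYP/6-31G(d)//B3LYP-D3(BJ)/def2-SVP raises the barrier, counted from the separated molecules, by 6.1 kcal/mol. Next comes the dispersion term in the name of the geometry's own level: at B3LYP-D3(BJ)/def2-SVP, in electronic energy, the D3(BJ) dispersion term lowers the barrier, counted from the separated molecules, by 7.4 kcal/mol.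

Now the barriers themselves. On the geometries optimised at B3LYP-D3(BJ)/def2-SVP, the saddle point's and those of the minima on both sides, the barrier in electronic energy above the separated molecules in the gas phase comes to 2.2 kcal/mol at B3LYP-D3(BJ)/def2-SVP, 8.3 kcal/mol at B3LYP/6-31G(d) and 9.6 kcal/mol at B3LYP/def2-SVP.

Now the reaction energies. The step as drawn comes with a -36.3 kcal/mol reaction energy at B3LYP-D3(BJ)/def2-SVP in the gas phase, in electronic energy, between the separate, relaxed molecules of the two sides. The single points on those geometries come to a -33.7 kcal/mol reaction energy at B3LYP/6-31G(d)//B3LYP-D3(BJ)/def2-SVP in the gas phase, in electronic energy, between the separate, relaxed molecules of the two sides and a -29.8 kcal/mol reaction energy at B3LYP/def2-SVP//B3LYP-D3(BJ)/def2-SVP in the gas phase, in electronic energy, between the separate, relaxed molecules of the two sides. Outside that comparison, ωB97M-V/def2-TZVP, which benchmarks usually find more accurate, gives this step a reaction energy of -44.1 kcal/mol on the same geometries. ωB97M-V/def2-TZVP also gives this step a barrier of 6.9 kcal/mol, though it may overshoot there.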